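`CC[CH2:9][C:6](=O)[CH:8]=[N+:4]=[N-:5]`

C9-C8 forms, C9-C6 breaks and C8-N4 breaks, all in the same step: one bond made and two broken, with a carbon changing partners and a nitrogen unit leaving the molecule. Start with what goes into the flask, `CC[CH2:9][C:6](=O)[CH:8]=[N+:4]=[N-:5]`, a straight-chain ketone with a diazo group on one side of its carbonyl. The carbonyl carbon is C6, and it carries the oxygen and two carbon neighbours. On one side sits C9, a methylene group that bears an ethyl group. On the other sits C8, which bears one hydrogen and the diazo unit. In that unit N4 is the atom bound to C8 and N5 is the end atom; as drawn, N4 has a formal positive charge and N5 a formal negative charge. C9 and C8 are both attached to C6, so the carbon that moves travels to an atom that is already a neighbour of the same carbonyl carbon.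

One molecule goes in and two come out. The main product is `CC[CH2:9][CH:8]=[C:6]=O`, a ketene, and the other is `[N:4]#[N:5]`, nitrogen gas, made of N4 and N5. Those two atoms are drawn with a double bond between them in the starting material and a triple bond in the gas. In the ketene, C6-C8 rises to a double bond. C6 keeps its oxygen, still drawn with a double bond, and now has C8 as its one carbon neighbour. C8 keeps its hydrogen and now carries C9. The ethyl group stays on C9 throughout, so the whole three-carbon chain that began on the carbonyl carbon ends up on C8, the carbon that used to hold the diazo unit.

For this reaction's class there is a card, counted over 56 reactions that we computed ourselves; as drawn, each is a Wolff rearrangement, and each has a path that joins its two ends; all of them start from a diazoketone in which a primary carbon shifts (Wolff). Energies are electronic energies at ωB97M-V/def2-TZVP//B3LYP-D3(BJ)/def2-SVP in the gas phase; a barrier counts from the minimum at the reactant end of the path. Eight of ten barriers of the card lie between 33.0 kcal/mol and 36.1 kcal/mol; the median is 34.0 kcal/mol. The card's test on itself: each member is left out in turn and given the median of the others; the mean absolute error is 1.0 kcal/mol, and 88% of the estimates lie within two kcal/mol. This reaction's own estimate, made without it, is 34.0 kcal/mol. The calculation gives a barrier of 33.8 kcal/mol. Among the card's barriers this one lies inside the span that holds eight of ten. The estimate came out 0.2 kcal/mol too high, a miss smaller than the card's mean error of 1.0 kcal/mol. At the saddle point, C9-C8 measures 2.20 Å to 2.24 Å in eight of ten of the card's reactions, 2.22 Å by the card's estimate and 2.22 Å in the calculation; C9-C6 measures 1.59 Å to 1.64 Å in eight of ten of the card's reactions, 1.60 Å by the card's estimate and 1.59 Å in the calculation; C8-N4 measures 2.11 Å to 2.23 Å in eight of ten of the card's reactions, 2.19 Å by the card's estimate and 2.18 Å in the calculation. Judged by how far the bond changes have come, the transition state is early.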